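`N[CH:1](N)[NH2:7].[H]/[N:5]=[N:2]/[H]`

Student: If a paper quotes one barrier for this hydrogen transfer, how high is it at the other levels?

Tutor: Start with the bonds. Two must be made: N5-H1 forms and H7-N2 forms. Two must go: C1-H1 breaks and N7-H7 breaks. The whole step is `N[CH:1](N)[NH2:7].[H]/[N:5]=[N:2]/[H]>>N[C:1](N)=[NH:7].[NH2:2][NH2:5]`. In `N[CH:1](N)[NH2:7]` the carbon C1 carries H1 and three amino groups, and one of those nitrogens, N7, carries H7. The partner `[H]/[N:5]=[N:2]/[H]` has a nitrogen-nitrogen double bond, with one hydrogen on each nitrogen. As H1 and H7 pass over, C1-N7 rises to a double bond and N5-N2 drops to a single bond, which leaves `[NH:7]=[C:1](N)N` and `[NH2:2][NH2:5]`. Count the reacting atoms: C1, H1, N5, N2, H7, N7. At the saddle point they form a ring of six atoms.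

The saddle point and the minima on both sides were optimised at B3LYP-D3(BJ)/def2-SVP; every other level is a single point on those structures. What does the climb come to at the geometry's own level? What does each other level give on the same structures? And what does the step give back?

A convention comes before any energy: barriers are counted from the separated molecules; unless something else is named they are given in electronic energy, in the gas phase, at B3LYP-D3(BJ)/def2-SVP. Going through the levels by name, the calculation gives this result: keeping the structures of the saddle point and of the minima on both sides as B3LYP-D3(BJ)/def2-SVP gave them, the barrier in electronic energy above the separated molecules in the gas phase is 21.1 kcal/mol at B3LYP-D3(BJ)/def2-SVP, 25.0 kcal/mol at B3LYP/def2-SVP and 36.4 kcal/mol at ωB97M-V/def2-TZVP.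

Now the reaction energies, in the same order of levels. The geometry's own level gives a reaction energy of -19.1 kcal/mol in electronic energy between the separate, relaxed molecules of the two sides at B3LYP-D3(BJ)/def2-SVP in the gas phase. With the dispersion term left out, the calculation gives a reaction energy of -19.5 kcal/mol in electronic energy between the separate, relaxed molecules of the two sides at B3LYP/def2-SVP//B3LYP-D3(BJ)/def2-SVP in the gas phase. The third level gives a reaction energy of -18.5 kcal/mol in electronic energy between the separate, relaxed molecules of the two sides at ωB97M-V/def2-TZVP//B3LYP-D3(BJ)/def2-SVP in the gas phase.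

Then the shifts of the barrier. For the dispersion term the calculation finds that at B3LYP-D3(BJ)/def2-SVP, in electronic energy, the D3(BJ) dispersion term lowers the barrier, counted from the separated molecules, by 3.9 kcal/mol. For the third level it finds that in electronic energy in the gas phase, the change from B3LYP-D3(BJ)/def2-SVP to ωB97M-V/def2-TZVP//B3LYP-D3(BJ)/def2-SVP raises the barrier, counted from the separated molecules, by 15.3 kcal/mol.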